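`C[C:3](C)(c1ccc(F)cc1)[C:6](=O)[N-:8][Cl:9]`

A: Both reactions share one core: C3 carries two methyl groups and is bonded to the carbonyl carbon C6, and C6 is bonded to the anionic nitrogen N8, which holds Cl9. The 4-fluorophenyl member is drawn as `C[C:3](C)(c1ccc(F)cc1)[C:6](=O)[N-:8][Cl:9]>>C[C:3](C)(c1ccc(F)cc1)[N:8]=[C:6]=O.[Cl-:9]`, the cyano member as `C[C:3](C)(C#N)[C:6](=[O:7])[N-:8][Cl:9]>>C[C:3](C)(C#N)[N:8]=[C:6]=[O:7].[Cl-:9]`.

B: Then what has to happen at those atoms?

A: Reading the drawings, C3-N8 forms, C3-C6 breaks, N8-Cl9 breaks and C6-N8 rises to a double bond, in both reactions.

B: And what differs between them?

A: One group, the one on C3: 4-fluorophenyl in one member, cyano in the other. It sits directly on a reacting atom, which gains one bond and loses another.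

B: So two questions are open. How high is each barrier, and how do the bonds stand at each transition state?

A: Energies are given in electronic energy at ωB97M-V/def2-TZVP//B3LYP-D3(BJ)/ma-def2-SVP (with p functions on hydrogen) in a conductor-like polarizable continuum model of water and a barrier is counted from the reactant at its lowest located minimum, unless something else is named; the geometries were optimised in that medium too. In the calculation, going from the 4-fluorophenyl member to the cyano member raises the barrier in electronic energy above the reactant at its lowest located minimum at ωB97M-V/def2-TZVP//B3LYP-D3(BJ)/ma-def2-SVP (with p functions on hydrogen) in a conductor-like polarizable continuum model of water by 3.8 kcal/mol, from 23.4 kcal/mol to 27.2 kcal/mol.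

B: Now the transition states. The group stands on C3. The bonds to ask about are C3-N8 and C3-C6: how far has each come?

A: By bond order is meant the Wiberg bond order in the IAO basis, by charge the IAO charge, at B3LYP-D3(BJ)/ma-def2-SVP (with p functions on hydrogen). For these two bonds, at the transition state of the cyano member, C3-N8 is less advanced than C3-C6.

B: And N8-Cl9, the third bond that changes?

A: N8-Cl9 is further along than C3-N8 at the transition state of the 4-fluorophenyl member, and N8-Cl9 is further along than C3-C6 at the transition state of the 4-fluorophenyl member. N8-Cl9 is further along than C3-N8 at the transition state of the cyano member.

B: How do the members compare across all three bonds, and at the nitrogen and chlorine?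

A: The two members are about the same in the mean share of their change in bond order that the three forming and breaking bonds have made, the charge on N8, the charge on Cl9 and the synchronicity, all at the transition state.

B: Then the two carbons. What charge sits on C3, the atom with the group, and on its old partner C6?

A: The charge on C3 at the transition state of the 4-fluorophenyl member, 0.10 e, is more positive than that at the transition state of the cyano member, 0.06 e, and the charge on C6 at the transition state of the cyano member, 0.44 e, is more positive than that at the transition state of the 4-fluorophenyl member, 0.40 e.

B: Where on the path do these saddle points stand?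

A: The transition state is central in both members.

B: And where does the step end?

A: At `CC(C)(N=C=O)c1ccc(F)cc1` or `CC(C)(C#N)N=C=O`, each beside `[Cl-]`. As computed, the reaction energy in electronic energy between the separate, relaxed molecules of the two sides at ωB97M-V/def2-TZVP//B3LYP-D3(BJ)/ma-def2-SVP (with p functions on hydrogen) in a conductor-like polarizable continuum model of water for the 4-fluorophenyl member, -38.0 kcal/mol, is lower than that for the cyano member, -30.0 kcal/mol.

B: One last look at the two barriers, at the level of the geometries?

A: The calculation has it that the barrier in electronic energy above the reactant at its lowest located minimum at B3LYP-D3(BJ)/ma-def2-SVP (with p functions on hydrogen) in a conductor-like polarizable continuum model of water for the 4-fluorophenyl member, 14.5 kcal/mol, is lower than that for the cyano member, 18.0 kcal/mol.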